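`F[C:5]([CH:1]=[CH2:6])=[CH2:2].Fc1c(F)c(F)c(C[CH:7]=[O:8])c(F)c1F`

Six atoms make up the ring in which the bonds change: C2, C5, C1, C6, C7 and O8, in the step `F[C:5]([CH:1]=[CH2:6])=[CH2:2].Fc1c(F)c(F)c(C[CH:7]=[O:8])c(F)c1F>>Fc1c(F)c(F)c(C[C@H:7]2[CH2:6][CH:1]=[C:5](F)[CH2:2][O:8]2)c(F)c1F`. C2, C5, C1 and C6 are the four-carbon chain of the diene `[CH2:6]=[CH:1][C:5](=[CH2:2])F`, with the fluorine on C5. C7 and O8 are the carbonyl group of `[O:8]=[CH:7]Cc1c(F)c(F)c(F)c(F)c1F`, and C7 also carries the methylene group that links it to the pentafluorophenyl ring.

The step drawn here, read from left to right, is a hetero-Diels-Alder reaction of a diene with a heterodienophile.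

What has to change inside the ring? Two bonds form, C6-C7 and C2-O8. C7-O8 drops to a single bond, C6-C1 drops to a single bond, C5-C2 drops to a single bond, and C1-C5 rises to a double bond. At the transition state these atoms form a ring of six, and its shape is endo. The product `F[C:5]1=[CH:1][CH2:6][C@H:7](Cc2c(F)c(F)c(F)c(F)c2F)[O:8][CH2:2]1` is drawn with a six-membered ring holding one oxygen atom, and the fluorine stays on C5.

How high is the saddle point on the way to that ring? Unless the sentence names something else, read every energy as electronic energy at ωB97M-V/def2-TZVP on geometries from B3LYP-D3(BJ)/def2-SVP in the gas phase and every barrier as measured from the separated molecules. The step faces a 27.0 kcal/mol barrier above the separated molecules, in electronic energy at ωB97M-V/def2-TZVP//B3LYP-D3(BJ)/def2-SVP in the gas phase.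

Does that figure stay the same when the level changes and the structures do not? On the geometries optimised at B3LYP-D3(BJ)/def2-SVP, the saddle point's and those of the minima on both sides, the barrier in electronic energy above the separated molecules in the gas phase comes to 19.5 kcal/mol at B3LYP-D3(BJ)/def2-SVP, 18.5 kcal/mol at B3LYP-D3(BJ)/6-31G(d), 22.6 kcal/mol at PBE0-D3(BJ)/def2-TZVP, 23.3 kcal/mol at ωB97X-D/def2-SVP and 27.0 kcal/mol at ωB97M-V/def2-TZVP.

How does each value stand against the level that supplied the geometries? With B3LYP-D3(BJ)/def2-SVP as the reference, B3LYP-D3(BJ)/6-31G(d)//B3LYP-D3(BJ)/def2-SVP moves the barrier, counted from the separated molecules, by no more than 1.0 kcal/mol, in electronic energy in the gas phase: the two values count as about the same. Next in the comparison, with B3LYP-D3(BJ)/def2-SVP as the reference, PBE0-D3(BJ)/def2-TZVP//B3LYP-D3(BJ)/def2-SVP gives a barrier, counted from the separated molecules, that is 3.1 kcal/mol higher, in electronic energy in the gas phase. The third comparison runs the same way: with B3LYP-D3(BJ)/def2-SVP as the reference, ωB97X-D/def2-SVP//B3LYP-D3(BJ)/def2-SVP gives a barrier, counted from the separated molecules, that is 3.8 kcal/mol higher, in electronic energy in the gas phase.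

What happens to the barrier once a continuum surrounds the molecules? Three calculations address this question. In one, going from the gas phase to a conductor-like polarizable continuum model of toluene at B3LYP-D3(BJ)/def2-SVP, in electronic energy, moves the barrier, counted from the separated molecules, by 0.8 kcal/mol: the two values count as about the same. In the next, going from the gas phase to the SMD (solvation model based on density) continuum model of toluene at B3LYP-D3(BJ)/def2-SVP, in electronic energy, moves the barrier, counted from the separated molecules, by 0.7 kcal/mol: the two values count as about the same. In the third, going from the gas phase to a conductor-like polarizable continuum model of acetonitrile at B3LYP-D3(BJ)/def2-SVP, in electronic energy, raises the barrier, counted from the separated molecules, by 1.6 kcal/mol.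

Where does the step lead, once the new ring stands complete?

The path shows a reaction energy of -18.0 kcal/mol between the minima at the two ends of the path, in electronic energy at B3LYP-D3(BJ)/def2-SVP in the gas phase.

It also shows a reaction energy of -19.3 kcal/mol between the minima at the two ends of the path, in electronic energy at ωB97M-V/def2-TZVP//B3LYP-D3(BJ)/def2-SVP in the gas phase.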